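In `CO[C:2](=[CH2:4])[N-:8][N+:9]#[C:1]C(F)F>>CO[C:2]1=[N:8][N:9]=[C:1](C(F)F)[CH2:4]1` one new bond has to be made, C1-C4. Alongside it, N8-C2 rises to a double bond, C2-C4 drops to a single bond, and C1-N9 is drawn triple on the left and double on the right. As drawn, from left to right, this step is a 1,5-electrocyclisation of an N-vinyl nitrile imine.

Read atom by atom, the left-hand structure is a linked row of five atoms: C4, C2, N8, N9 and C1, in that order. C4 is a methylene carbon, joined by a double bond to C2. C2 also carries the methoxy group and is joined by a single bond to N8, which bears the formal negative charge. N9 bears the formal positive charge and is tied to C1 by a triple bond. C1 carries the difluoromethyl group. The methoxy group and the difluoromethyl group hold no bond that changes in the drawing.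

The structure on the right, `CO[C:2]1=[N:8][N:9]=[C:1](C(F)F)[CH2:4]1`, holds a five-membered ring. Its members are C1, N9, N8, C2 and C4, and C4 is now the methylene carbon between C1 and C2. The formal charges on N8 and N9 are absent from this drawing.

The drawing leaves the energies open, and the place of the transition state with them. For all that comes next, unless something else is named, barriers are counted from the minimum at the reactant end of the path and given in electronic energy, in the gas phase, at B3LYP-D3(BJ)/def2-SVP. Throughout, the charges are IAO charges and the bond orders are of Wiberg's kind, in the IAO basis.

The bond to look at is C1-C4, between the two ends of the row. The point at 3% of the stretch of the path in which the bonds change has an electronic energy at B3LYP-D3(BJ)/def2-SVP in the gas phase of 9.5 kcal/mol above the minimum at the reactant end of the path, with 2.76 Å for C1-C4 (bond order 0.13).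

How high is the barrier on this path? The calculation finds a 12.1 kcal/mol barrier in electronic energy above the minimum at the reactant end of the path at B3LYP-D3(BJ)/def2-SVP in the gas phase, beside a 10.3 kcal/mol barrier in electronic energy above the minimum at the reactant end of the path at ωB97M-V/def2-TZVP//B3LYP-D3(BJ)/def2-SVP in the gas phase.

Where does the transition state lie on the stretch of changing bonds? 25% of the stretch of the path in which the bonds change lies before the transition state.

And how far has the bond change come at that saddle point? Judged by how far the bond change has come at the transition state, 22% (under 40% early, over 60% late), the transition state is early; the per cent of the stretch says where it lies on the way, which is another measure.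

The path runs in one stage.

At what point of the stretch is the new bond C1-C4 half made? C1-C4 is half changed at 48% of the stretch of the path in which the bonds change.

C1-C4 is again the bond to read at the close of the stretch. The point at 100% of the stretch of the path in which the bonds change has an electronic energy at B3LYP-D3(BJ)/def2-SVP in the gas phase of 33.2 kcal/mol below the minimum at the reactant end of the path, with 1.65 Å for C1-C4 (bond order 0.96).

The path goes on beyond the point at 100% of that stretch: the energy there is still 17.6 kcal/mol above the minimum at the product end of the path. For the step as drawn, the calculation gives a reaction energy that comes to -50.8 kcal/mol in electronic energy between the minima at the two ends of the path at B3LYP-D3(BJ)/def2-SVP in the gas phase. B3LYP-D3(BJ)/def2-SVP puts this step's reaction energy too high: on the same geometries ωB97M-V/def2-TZVP gives -62.4 kcal/mol.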